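I start with the drawing: `Clc1ccccc1[C:4]#[N+:2][O-:9].C/[CH:5]=[CH:6]/C=O>>C[C@@H:5]1[C:4](c2ccccc2Cl)=[N:2][O:9][C@H:6]1C=O`. On the left, C4 carries a benzene ring with a chlorine on the ring carbon next to the point of attachment. C4 is joined to N2, which bears the plus charge, and N2 is joined to O9, which bears the minus charge. On the other molecule, C5 carries a methyl group, C6 carries an aldehyde group, and C5-C6 is the double bond between them. On the right, the three groups stay where they were: the chlorinated ring on C4, the methyl group on C5 and the aldehyde group on C6. Two bonds form, C4-C5 and O9-C6, and C5-C6 drops to a single bond. That closes a five-membered ring of C4, C5, C6, O9 and N2, with a double bond between C4 and N2.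

As drawn, from left to right, this step is a 1,3-dipolar cycloaddition of a nitrile oxide to an alkene.

The calculation located the saddle point and the minima on both sides at B3LYP-D3(BJ)/def2-SVP in the gas phase. Every other level here is a single-point energy on those structures. What happens to the barrier of this one saddle point when the level changes? What does the dispersion term do to it? And what of the reaction energy?

Unless the sentence names something else, read every energy as electronic energy at B3LYP-D3(BJ)/def2-SVP in the gas phase and every barrier as measured from the separated molecules.

Begin with the dispersion term: at B3LYP-D3(BJ)/def2-SVP, in electronic energy, the D3(BJ) dispersion term lowers the barrier, counted from the separated molecules, by 9.5 kcal/mol. Now keep that term and change the basis set: from B3LYP-D3(BJ)/def2-SVP to B3LYP-D3(BJ)/6-31G(d)//B3LYP-D3(BJ)/def2-SVP the barrier, counted from the separated molecules, moves by 1.0 kcal/mol: the two values count as about the same; both barriers are in electronic energy in the gas phase. Take the dispersion term away on that basis set: from B3LYP-D3(BJ)/def2-SVP to B3LYP/6-31G(d)//B3LYP-D3(BJ)/def2-SVP the barrier, counted from the separated molecules, rises by 8.4 kcal/mol; both barriers are in electronic energy in the gas phase. With another method and basis set in place, from B3LYP-D3(BJ)/def2-SVP to M06-2X/6-311+G(d,p)//B3LYP-D3(BJ)/def2-SVP the barrier, counted from the separated molecules, rises by 5.9 kcal/mol; both barriers are in electronic energy in the gas phase. The last level brings a shift of its own: from B3LYP-D3(BJ)/def2-SVP to ωB97M-V/def2-TZVP//B3LYP-D3(BJ)/def2-SVP the barrier, counted from the separated molecules, rises by 4.9 kcal/mol; both barriers are in electronic energy in the gas phase.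

What are the barriers themselves? The level of the geometry has a 7.6 kcal/mol barrier at B3LYP-D3(BJ)/def2-SVP in the gas phase, in electronic energy, above the separated molecules. Next in the line stands a 17.1 kcal/mol barrier at B3LYP/def2-SVP//B3LYP-D3(BJ)/def2-SVP in the gas phase, in electronic energy, above the separated molecules. Then comes a 6.6 kcal/mol barrier at B3LYP-D3(BJ)/6-31G(d)//B3LYP-D3(BJ)/def2-SVP in the gas phase, in electronic energy, above the separated molecules. After it stands a 16.0 kcal/mol barrier at B3LYP/6-31G(d)//B3LYP-D3(BJ)/def2-SVP in the gas phase, in electronic energy, above the separated molecules. The line continues with a 13.5 kcal/mol barrier at M06-2X/6-311+G(d,p)//B3LYP-D3(BJ)/def2-SVP in the gas phase, in electronic energy, above the separated molecules. It closes with a 12.5 kcal/mol barrier at ωB97M-V/def2-TZVP//B3LYP-D3(BJ)/def2-SVP in the gas phase, in electronic energy, above the separated molecules.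

Now the two ends of the path, taken in the same order of levels. The level of the geometry has a -35.9 kcal/mol reaction energy at B3LYP-D3(BJ)/def2-SVP in the gas phase, in electronic energy, between the separate, relaxed molecules of the two sides. Next stands a -27.3 kcal/mol reaction energy at B3LYP/def2-SVP//B3LYP-D3(BJ)/def2-SVP in the gas phase, in electronic energy, between the separate, relaxed molecules of the two sides. Then comes a -38.5 kcal/mol reaction energy at B3LYP-D3(BJ)/6-31G(d)//B3LYP-D3(BJ)/def2-SVP in the gas phase, in electronic energy, between the separate, relaxed molecules of the two sides. After it stands a -29.8 kcal/mol reaction energy at B3LYP/6-31G(d)//B3LYP-D3(BJ)/def2-SVP in the gas phase, in electronic energy, between the separate, relaxed molecules of the two sides. The line continues with a -41.6 kcal/mol reaction energy at M06-2X/6-311+G(d,p)//B3LYP-D3(BJ)/def2-SVP in the gas phase, in electronic energy, between the separate, relaxed molecules of the two sides. It closes with a -43.0 kcal/mol reaction energy at ωB97M-V/def2-TZVP//B3LYP-D3(BJ)/def2-SVP in the gas phase, in electronic energy, between the separate, relaxed molecules of the two sides.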